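`O=C1CC[CH:6]=[C:10]1Br.Fc1c(F)c(F)c([C:1](=[O:4])[O:9][OH:8])c(F)c1F`

Notes to self: read the drawing before anything else. C10 carries the bromine and is bonded to the ketone carbon of a five-membered ring, while its double-bond partner C6 carries one hydrogen and a ring methylene. In the other molecule, C1 is the carbonyl carbon of the peracid. It bears the pentafluorophenyl ring, the double-bonded O4 and the single-bonded O9; O8 sits on O9 and carries H8.

As drawn: `O=C1CC[CH:6]=[C:10]1Br.Fc1c(F)c(F)c([C:1](=[O:4])[O:9][OH:8])c(F)c1F>>O=C1CC[C@H:6]2[C@:10]1(Br)[O:8]2.Fc1c(F)c(F)c([C:1]([OH:4])=[O:9])c(F)c1F`.

As drawn, from left to right, this step is an epoxidation of an alkene by a peracid (the Prilezhaev reaction).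

C6-O8, C10-O8 and H8-O4 form, and O8-H8 and O8-O9 break. O8 ends up bridging C6 and C10.

From the structures alone, one would expect the ketone and the bromine to drain electron density from the double bond and push the barrier up. The forecaster reasoned that the fluorinated ring on the peracid should pull the barrier partway back down. The forecaster judged that the first effect should outweigh the second. For the overall energy, the forecaster reasoned that trading a weak oxygen-oxygen bond and a carbon-carbon pi bond for two strong carbon-oxygen bonds should make the step strongly downhill. It expected the lost conjugation with the ketone and the new epoxide ring to give a part of that back.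

From here on, energies are given in electronic energy at ωB97M-V/def2-TZVP//B3LYP-D3(BJ)/def2-SVP in the gas phase and a barrier is counted from the separated molecules, unless something else is named. The calculation finds a 24.5 kcal/mol barrier at ωB97M-V/def2-TZVP//B3LYP-D3(BJ)/def2-SVP in the gas phase, in electronic energy, above the separated molecules. The blind forecast of 20.0 kcal/mol for the barrier in electronic energy above the separated molecules at ωB97M-V/def2-TZVP//B3LYP-D3(BJ)/def2-SVP in the gas phase turned out 4.5 kcal/mol too low.

Now the kinds of energy, one at a time. Zero-point energy is the vibrational energy a molecule keeps even in its lowest vibrational state. The corrected climb comes to a 24.2 kcal/mol barrier at ωB97M-V/def2-TZVP//B3LYP-D3(BJ)/def2-SVP in the gas phase, in electronic energy with zero-point energy, above the separated molecules. The barrier, counted from the separated molecules, moves by 0.3 kcal/mol when electronic energy with zero-point energy takes the place of electronic energy at B3LYP-D3(BJ)/def2-SVP in the gas phase: the two values count as about the same.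

Enthalpy is the next term, and it brings a 24.3 kcal/mol barrier at ωB97M-V/def2-TZVP//B3LYP-D3(BJ)/def2-SVP in the gas phase, in enthalpy, above the separated molecules. The barrier, counted from the separated molecules, moves by 0.2 kcal/mol when enthalpy takes the place of electronic energy at B3LYP-D3(BJ)/def2-SVP in the gas phase: the two values count as about the same.

With free energy, the step faces a 35.9 kcal/mol barrier at ωB97M-V/def2-TZVP//B3LYP-D3(BJ)/def2-SVP in the gas phase, in free energy (harmonic, 1 atm), above the separated molecules. The barrier, counted from the separated molecules, rises by 11.4 kcal/mol when free energy (harmonic, 1 atm) takes the place of electronic energy at B3LYP-D3(BJ)/def2-SVP in the gas phase. Treating the low modes gives a 38.0 kcal/mol barrier at ωB97M-V/def2-TZVP//B3LYP-D3(BJ)/def2-SVP in the gas phase, in free energy (low modes after Grimme, 1 atm), above the separated molecules.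

The standard state comes next. The harmonic treatment then arrives at a 34.0 kcal/mol barrier at ωB97M-V/def2-TZVP//B3LYP-D3(BJ)/def2-SVP in the gas phase, in free energy (harmonic, 1 M), above the separated molecules, and the low-mode treatment arrives at a 36.2 kcal/mol barrier at ωB97M-V/def2-TZVP//B3LYP-D3(BJ)/def2-SVP in the gas phase, in free energy (low modes after Grimme, 1 M), above the separated molecules.

Where does the step lead? The path ends with a -46.2 kcal/mol reaction energy at ωB97M-V/def2-TZVP//B3LYP-D3(BJ)/def2-SVP in the gas phase, in electronic energy, between the minima at the two ends of the path. The geometry method gives a -43.8 kcal/mol reaction energy at B3LYP-D3(BJ)/def2-SVP in the gas phase, in electronic energy, between the minima at the two ends of the path. Separating the molecules yields a -46.6 kcal/mol reaction energy at ωB97M-V/def2-TZVP//B3LYP-D3(BJ)/def2-SVP in the gas phase, in electronic energy, between the separate, relaxed molecules of the two sides. The blind forecast of -51.0 kcal/mol for the reaction energy in electronic energy between the separate, relaxed molecules of the two sides at ωB97M-V/def2-TZVP//B3LYP-D3(BJ)/def2-SVP in the gas phase turned out 4.4 kcal/mol too low.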